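Take the drawn reaction and look at what sits on the reacting atoms: `CC(C)[c:1]1[n:8][n:2][n:7](-c2ccccc2)[n:4]1>>CC(C)[C:1]#[N+:4][N-:7]c1ccccc1.[N:8]#[N:2]`. The step drawn here, read from left to right, is a loss of dinitrogen from a 2-substituted tetrazole to a nitrile imine. What do you see on the left? An isopropyl group stands on C1 and a phenyl group on N7, while N8, N2 and N4 carry no substituent. Read round the ring and you meet C1, N8, N2, N7 and N4, one carbon and four nitrogens, with N4 bonded back to C1. Which bonds must break? Two of them: C1-N8 breaks and N7-N2 breaks. N8 and N2 leave as a pair, and N2-N8 is drawn as a triple bond in dinitrogen, the small molecule on the right. What is left of the ring? An open chain of three atoms, C1, N4 and N7, with N4 in the middle. C1-N4 is drawn there as a triple bond. N4 carries a positive formal charge and N7 a negative one.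

Every barrier is taken from the reactant at its lowest located minimum; the barriers told here are electronic energies, all at B3LYP-D3(BJ)/def2-SVP; no structure was relaxed in a solvent model: each such model acts on the gas-phase geometries as they are. This step's barrier stands at 38.6 kcal/mol in the gas phase and at 39.5 kcal/mol in a conductor-like polarizable continuum model of acetonitrile; the shift with the change of medium is +0.9 kcal/mol. With 274 steps of this class counted, a median shift of +3.0 kcal/mol is found, and a span of +1.0 kcal/mol to +3.6 kcal/mol for eight of ten; this step, itself counted, lies below that span. Should a further step of the class come up, the class's rule gives that step's barrier in the conductor-like model of acetonitrile as the one in the gas phase plus 3.0 kcal/mol; the margin that goes with the estimate is 2.0 kcal/mol, the farthest that the span runs from its median; the margin speaks of the shift alone and leaves open whether the continuum model is right; with 2.0 kcal/mol of margin on 3.0 kcal/mol, eight cases of ten share the sign of the shift, while its size runs from +1.0 kcal/mol to +3.6 kcal/mol. Carried out on this step, the rule gives 38.6 kcal/mol plus 3.0 kcal/mol, that is 41.6 kcal/mol; the barrier computed in the conductor-like model of acetonitrile is 39.5 kcal/mol, a distance of 2.1 kcal/mol, outside the margin; the barrier in the gas phase, left as it is, lies 0.9 kcal/mol from the value computed in the conductor-like model of acetonitrile: nearer than the rule's estimate.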